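`C[CH:2]=[N+:3]=[N-:9].NC(=O)[CH:8]=[CH2:6]`

Two bonds have to be made: C2-C6 forms and N9-C8 forms. That is my starting list. Now I read the structures.

One partner is `C[CH:2]=[N+:3]=[N-:9]`. It carries a methyl group on C2, then N3 with a formal positive charge, then the terminal N9 with a formal negative charge. The other partner is `NC(=O)[CH:8]=[CH2:6]`. It has a methylene end, C6, and a carbon C8 that bears the amide group. The product is `C[C@@H:2]1[N:3]=[N:9][C@@H:8](C(N)=O)[CH2:6]1`. I count the ring in the drawn product: C2, N3, N9, C8, C6. Five atoms.

What else changes in the drawing? C2-N3 drops to a single bond. C6-C8 drops to a single bond. I note that C2 and C8 both become stereocentres in the ring, each with its own substituent.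

The whole change, written out, is `C[CH:2]=[N+:3]=[N-:9].NC(=O)[CH:8]=[CH2:6]>>C[C@@H:2]1[N:3]=[N:9][C@@H:8](C(N)=O)[CH2:6]1`. The reacting atoms form a ring of five atoms at the transition state, and there the amide carbonyl group is s-cis to the reacting C6-C8 double bond.

Now my questions. How high is the barrier? Where on the path does the transition state lie? How does the path run, in how many stages? Where does each new bond reach the midpoint of its change? I leave them open and walk the path.

Two conventions before I start. For the energies, barriers are counted from the complex of the two partners; unless something else is named they are given in electronic energy, in the gas phase, at B3LYP-D3(BJ)/def2-SVP. For the bonds, the bond orders are of Wiberg's kind, in the IAO basis.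

I begin at the reactant end. What I want to see there is the gap between C2 and C6 and the gap between N9 and C8. In the calculation, at 4% of the stretch of the path in which the bonds change the electronic energy at B3LYP-D3(BJ)/def2-SVP in the gas phase is 4.8 kcal/mol above the complex of the two partners, with C2-C6 at 2.63 Å (bond order 0.08), N9-C8 at 2.74 Å (0.05).

Next I look for the top of the path. The transition state lies at 35% of the stretch of the path in which the bonds change. I take the structure at that place, again with both gaps in view: at 35% of the stretch of the path in which the bonds change the electronic energy at B3LYP-D3(BJ)/def2-SVP in the gas phase is 10.9 kcal/mol above the complex of the two partners, with C2-C6 at 2.17 Å (bond order 0.37), N9-C8 at 2.46 Å (0.21). On the character of this saddle point, judged by how far the bond changes have come, the transition state is early.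

That gives me the height. The climb comes out as a barrier in electronic energy above the complex of the two partners at B3LYP-D3(BJ)/def2-SVP in the gas phase that comes to 10.9 kcal/mol. A second level on the same geometry has a barrier in electronic energy above the complex of the two partners at ωB97M-V/def2-TZVP//B3LYP-D3(BJ)/def2-SVP in the gas phase that comes to 12.1 kcal/mol.

Now the question of stages. The path runs in one stage.

Then the midpoints of the two new bonds. For the carbon-carbon bond, C2-C6 reaches half of its change at 42% of the stretch of the path in which the bonds change. For the nitrogen-carbon bond, N9-C8 reaches half of its change at 59% of that stretch.

One place is left to visit, on the product side of the top. I want the same two distances and the energy there. The computed path shows that at 76% of the stretch of the path in which the bonds change the electronic energy at B3LYP-D3(BJ)/def2-SVP in the gas phase is 12.2 kcal/mol below the complex of the two partners, with C2-C6 at 1.61 Å (bond order 0.92), N9-C8 at 2.02 Å (0.64).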